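What barrier and what reaction energy does each level of theory give for the step `C[CH:6]=[N+:4]=[N-:9].FC(F)(F)[N:5]=[CH2:2]>>C[C@H:6]1[N:4]=[N:9][N:5](C(F)(F)F)[CH2:2]1`, when all levels share a single set of geometries?

At the saddle point of this step the reacting atoms form a ring of five atoms: C6, N4, N9, N5 and C2. C6 carries the methyl group and opens the diazo chain, which runs from C6 through N4 to N9. C2 and N5 are the two ends of the double bond of the imine, and N5 carries the trifluoromethyl group. Two bonds form, C6-C2 and N9-N5. C6-N4 drops to a single bond, and so does C2-N5. The step drawn here, read from left to right, is a 1,3-dipolar cycloaddition of a diazo compound to an imine.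

The saddle point and the minima on both sides were optimised at B3LYP-D3(BJ)/def2-SVP, and every other level here is a single point on those geometries. Two questions are open. How high is the barrier at each level? How far does each barrier stand from the one at the geometry's own level?

The level is B3LYP-D3(BJ)/def2-SVP in the gas phase and the energies are given in electronic energy, unless something else is named; a barrier is counted from the separated molecules. The reference number from the calculation is a barrier of 2.9 kcal/mol in electronic energy above the separated molecules at B3LYP-D3(BJ)/def2-SVP in the gas phase. With the dispersion term left off, the step has a barrier of 9.0 kcal/mol in electronic energy above the separated molecules at B3LYP/def2-SVP//B3LYP-D3(BJ)/def2-SVP in the gas phase. A second single point brings a barrier of 4.8 kcal/mol in electronic energy above the separated molecules at ωB97X-D/def2-SVP//B3LYP-D3(BJ)/def2-SVP in the gas phase. A third, with another basis set as well as another functional, comes to a barrier of 5.7 kcal/mol in electronic energy above the separated molecules at M06-2X/def2-TZVP//B3LYP-D3(BJ)/def2-SVP in the gas phase. The fourth single point yields a barrier of 1.7 kcal/mol in electronic energy above the separated molecules at PBE0-D3(BJ)/def2-SVP//B3LYP-D3(BJ)/def2-SVP in the gas phase, and the same level also has a barrier of 6.2 kcal/mol in electronic energy above the complex of the two partners at PBE0-D3(BJ)/def2-SVP//B3LYP-D3(BJ)/def2-SVP in the gas phase. The depth of the complex is no sharp number here: in a double-zeta basis close partners borrow each other's basis functions, and that lowers both the complex and the transition state by a few kcal/mol against the separated molecules.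

Now the reaction energies, in the same order of levels. The reference value is a reaction energy of -29.3 kcal/mol in electronic energy between the separate, relaxed molecules of the two sides at B3LYP-D3(BJ)/def2-SVP in the gas phase. With the dispersion term left off, the calculation has a reaction energy of -24.1 kcal/mol in electronic energy between the separate, relaxed molecules of the two sides at B3LYP/def2-SVP//B3LYP-D3(BJ)/def2-SVP in the gas phase. The second single point brings a reaction energy of -36.0 kcal/mol in electronic energy between the separate, relaxed molecules of the two sides at ωB97X-D/def2-SVP//B3LYP-D3(BJ)/def2-SVP in the gas phase, and the third brings a reaction energy of -29.1 kcal/mol in electronic energy between the separate, relaxed molecules of the two sides at M06-2X/def2-TZVP//B3LYP-D3(BJ)/def2-SVP in the gas phase. The fourth comes to a reaction energy of -37.9 kcal/mol in electronic energy between the separate, relaxed molecules of the two sides at PBE0-D3(BJ)/def2-SVP//B3LYP-D3(BJ)/def2-SVP in the gas phase.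

Which way and how far does each barrier stand from the reference number? At B3LYP-D3(BJ)/def2-SVP, in electronic energy, the D3(BJ) dispersion term lowers the barrier, counted from the separated molecules, by 6.1 kcal/mol. For the second single point, going from B3LYP-D3(BJ)/def2-SVP to ωB97X-D/def2-SVP//B3LYP-D3(BJ)/def2-SVP, in electronic energy in the gas phase, raises the barrier, counted from the separated molecules, by 2.0 kcal/mol. For the third, with its other basis set, going from B3LYP-D3(BJ)/def2-SVP to M06-2X/def2-TZVP//B3LYP-D3(BJ)/def2-SVP, in electronic energy in the gas phase, raises the barrier, counted from the separated molecules, by 2.9 kcal/mol. For the fourth, going from B3LYP-D3(BJ)/def2-SVP to PBE0-D3(BJ)/def2-SVP//B3LYP-D3(BJ)/def2-SVP, in electronic energy in the gas phase, lowers the barrier, counted from the separated molecules, by 1.2 kcal/mol.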